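In the alcohol `C1COC([CH2:9][OH:1])O1`, C9 bears the hydroxyl oxygen O1, the hydrogen H9, a second hydrogen and a ring carbon, and O1 bears H1. That ring has five members, two of them oxygen atoms, and the carbon between those two oxygens is the one joined to the side chain. In the imine `CC/[CH:2]=[N:6]/C`, C2 bears an ethyl group and one hydrogen and is double-bonded to N6, which carries a methyl group. The product side shows the aldehyde `C1COC([CH:9]=[O:1])O1` and the amine `CC[CH2:2][NH:6]C`. As drawn, from left to right, this step is an uncatalysed transfer of two hydrogens from an alcohol to an imine. On the product side, H9-C2 and H1-N6 are new bonds, and H9-C9 and O1-H1 are gone. H9 passes from C9 to C2, and H1 passes from O1 to N6. C9-O1 rises to a double bond, and C2-N6 drops to a single bond. In the aldehyde, C9 carries one hydrogen, the ring carbon and O1. In the amine, C2 carries two hydrogens, the ethyl group and N6, and N6 carries the former H1, C2 and the methyl group. Each reaction energy is taken between the separate, relaxed molecules of the two sides; the geometries come from B3LYP-D3(BJ)/def2-SVP and stay the same at both levels; the energies are electronic, in the gas phase. This step's reaction energy is 2.6 kcal/mol at B3LYP-D3(BJ)/def2-SVP and 3.6 kcal/mol at ωB97M-V/def2-TZVP: a shift of +1.0 kcal/mol. Over 168 counted steps of this class, the median shift is +1.7 kcal/mol and eight of ten fall between +0.2 kcal/mol and +2.8 kcal/mol; among those counted, this step lies inside that span. For a further step of this class, the reaction energy at ωB97M-V/def2-TZVP is estimated as the one at B3LYP-D3(BJ)/def2-SVP plus 1.7 kcal/mol, with a margin of 1.5 kcal/mol, that span's farthest reach from its median; such a margin covers the move from one level to the other and says nothing of the error left at the second. Worked on this step, 2.6 kcal/mol plus 1.7 kcal/mol makes 4.3 kcal/mol; at ωB97M-V/def2-TZVP the calculation gives 3.6 kcal/mol, 0.7 kcal/mol away, inside the margin.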